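Start with what sits around the reacting atoms in the ring as drawn, `C[C:6](=O)[C@:8]1(C)[CH:2]=[CH:1][C:9](F)=[CH:7]1`. It is a five-membered ring with one quaternary carbon, C8, which carries the acetyl group and a methyl group. The acetyl carbon is C6, and it is the atom that moves. C2 and C7 flank C8, and each bears one hydrogen. The fluorine sits on C9, which is bonded to C7 and C1. As drawn, C7 and C9 share one ring double bond, and C1 and C2 share the other.

The acetyl group has two places to go. In `C[C:6](=O)[C@:8]1(C)[CH:2]=[CH:1][C:9](F)=[CH:7]1>>C[C:6](=O)[C@@H:7]1[C:8](C)=[CH:2][CH:1]=[C:9]1F`, C6-C8 breaks and C6-C7 forms, which puts the acetyl group on the carbon beside the fluorine-bearing C9. This is the shift towards the group. In `C[C:6](=O)[C@@:8]1(C)[CH:2]=[CH:1][C:9](F)=[CH:7]1>>C[C:6](=O)[C@@H:2]1[C:8](C)=[CH:7][C:9](F)=[CH:1]1`, C6-C8 breaks as well and C6-C2 forms, which puts the acetyl group on the carbon beside C1. This is the shift to the remote carbon. The reactants drawn for the two shifts are mirror images, but either enantiomer can take either path. The ring double bonds move in each case. On the shift towards the group, C8-C2 and C9-C1 rise to double bonds, while C7-C9 and C1-C2 drop to single bonds. On the shift to the remote carbon, C8-C7 and C1-C9 rise to double bonds, while C2-C1 and C9-C7 drop to single bonds.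

The forecaster reasoned that the acetyl carbonyl would accept electron density from the ring. It expected that the ring would take on partial positive charge at the transition state. It thought that three ring carbons would carry this charge like an allyl unit, and mistakenly took the centre carbon of such a unit to bear the most, though an allyl cation carries its charge mainly on the two ends. For the shift to C2 those three would be C7, C9 and C1, which would put the fluorine on the central C9. From that mistaken premise, the forecaster argued that its lone pairs should do the most good there. For the shift to C7 the three would be C2, C1 and C9, and the fluorine would stand on an end position with, on the same mistaken premise, a weaker effect. The forecaster thought that the carbonyl oxygen and the fluorine would also repel each other on that path. It judged that the products should point the same way. The remote shift would leave the fluorine on an internal diene carbon, whereas the other shift would place it at a diene terminus. The forecaster expected that the shift to the remote carbon would have the lower barrier, and it guessed a definite size for the gap.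

The level is ωB97M-V/def2-TZVP//B3LYP-D3(BJ)/def2-SVP in the gas phase, the energies are given in electronic energy and a barrier is counted from the reactant at its lowest located minimum, unless something else is named. On the order of the two barriers, the blind forecast that the shift to the remote carbon path would have the lower barrier holds: the barrier in electronic energy above the reactant at its lowest located minimum at ωB97M-V/def2-TZVP//B3LYP-D3(BJ)/def2-SVP in the gas phase on the shift towards the group path, 24.0 kcal/mol, is higher than that on the shift to the remote carbon path, 22.0 kcal/mol. The blind forecast of 2.0 kcal/mol for the gap by which the shift to the remote carbon path would lie below the other, both barriers taken in electronic energy above the reactant at its lowest located minimum at ωB97M-V/def2-TZVP//B3LYP-D3(BJ)/def2-SVP in the gas phase, came out exactly right, which counts as a hit.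

What do the two saddle points look like? By bond order is meant the Wiberg bond order in the IAO basis, at B3LYP-D3(BJ)/def2-SVP. For the two bonds at C6, C6-C7 at the transition state of the shift towards the group path, 1.90 Å, and C6-C8, 1.91 Å, are about the same. In terms of bonding, C6-C7 has made 46% of its change in bond order at the transition state of the shift towards the group path. On the other path, C6-C2 at the transition state of the shift to the remote carbon path, 1.93 Å, and C6-C8, 1.93 Å, are about the same. There, C6-C2 has made 43% of its change in bond order at the transition state of the shift to the remote carbon path. The transition state is central in both paths. For the bond that breaks, the two paths are about the same in the C6-C8 distance and the share of its change in bond order that C6-C8 has made, all at the transition state.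

Back to the energies: the barrier in electronic energy above the reactant at its lowest located minimum at ωB97M-V/def2-TZVP//B3LYP-D3(BJ)/def2-SVP in the gas phase of the shift to the remote carbon path lies 2.0 kcal/mol below that of the shift towards the group path. The shift to the remote carbon path is favoured over the shift towards the group path, of the paths computed. Each product carries the acetyl group on a ring carbon that also bears a hydrogen, and the two can be set side by side: the reaction energy in electronic energy between the reactant and the product, each at its lowest located minimum at ωB97M-V/def2-TZVP//B3LYP-D3(BJ)/def2-SVP in the gas phase on the shift to the remote carbon path, -2.7 kcal/mol, is lower than that on the shift towards the group path, -1.1 kcal/mol. The barriers also come out of the geometry method itself, where the barrier in electronic energy above the reactant at its lowest located minimum at B3LYP-D3(BJ)/def2-SVP in the gas phase on the shift to the remote carbon path, 19.3 kcal/mol, is lower than that on the shift towards the group path, 20.7 kcal/mol.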